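I start with what sits beside the metal, and I draw the whole step first: `[Cu:5]<-1(<-[C:1]2N(C=CN2c2c(cc(C)cc2C)C)c2c(C)cc(cc2C)C)(<-[CH2:3]=[CH:6]1CN(CC)C(=O)[C@]1(c2cccs2)[C@H](C[NH2:7])C1)[B:4]1OCC[O:2]1>>[Cu:5]([C@H:6](CN(C([C@@]1([C@@H](C1)C[NH2:7])c1sccc1)=O)CC)[CH2:3][B:4]1OCC[O:2]1)<-[C:1]1N(C=CN1c1c(C)cc(C)cc1C)c1c(C)cc(C)cc1C`. At the start Cu5 holds a dimesityl imidazolylidene carbene and a boryl group. The boryl group is a dioxaborolane ring, and O2 is one of its oxygens. The alkene C3-C6 is held side-on at Cu5. C6 carries a methylene group on the nitrogen of an ethyl amide. The amide carbonyl sits on a cyclopropane ring that also holds a thiophene and an aminomethyl group. That amine carries H7. As drawn, C3-B4 forms, and Cu5-B4 and Cu5-C3 break. The change drawn is an insertion of an alkene into a copper-boron bond that leaves copper on the inner carbon. Cu5 sits on C6 in the product, an alkyl copper that keeps its carbene. The drawing set the direction of addition, the calculation did not choose it, and the direction that puts Cu5 on C3 is not part of this account. No other reactive group of the molecule was tested. I have three questions. Does Cu5-B4 stretch on the way up? Does H7 stay by O2? How tall is the climb, and where does it end? Both geometries and energies were computed with a neural network potential named OrbMol v2; OrbMol v2 approximates ωB97M-V/def2-TZVPD, and a small network taught at that level on similar steps corrected geometries and energies alike. All three points were calculated as singlets. I go through the shape now, starting at the metal. In the reactant form Cu5-B4 is 2.05 Å, at the transition state 2.08 Å. In the reactant form Cu5-C3 is 2.10 Å, at the saddle point 2.00 Å, in the product form 2.90 Å. At the transition state Cu5-C6 measures 2.03 Å; it is 2.20 Å in the reactant form and 1.95 Å in the product form. In the reactant form Cu5-C1 is 2.00 Å, at the transition state 1.91 Å, in the product form 1.92 Å. I turn to the carbon chain. At the transition state C6-C3 stands at 1.48 Å; it is 1.37 Å in the reactant form and 1.54 Å in the product form. The saddle-point length of C3-B4 is left out, as the method fixes it less well. In the product form C3-B4 stands at 1.56 Å. I look at the amine arm last. The distance H7···O2 runs from 2.2 Å through 2.4 Å at the saddle point to 5.8 Å. Now I take the energies. Gas-phase electronic energy is meant, counted from the first minimum. I read a barrier that comes to 10.1 kcal/mol for the climb. One starting conformer stands behind the barrier. The step ends 26.0 kcal/mol below its start. I also read a return barrier of 36.1 kcal/mol. The electronic energies hold no zero-point energy. Just this one step of the cycle was computed.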